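Question: trace the reaction `c1ccc([N+:4](=[CH2:7])[O-:9])cc1.N#C/[CH:5]=[CH:3]/C#N>>N#C[C@H:5]1[CH2:7][N:4](c2ccccc2)[O:9][C@@H:3]1C#N` along its path, from the bonds that change to the height of its transition state.

The ring of atoms in which the bonds change has five members: C7, N4, O9, C3 and C5. As drawn, from left to right, this step is a 1,3-dipolar cycloaddition of a nitrone to an alkene.

Three of these atoms belong to `c1ccc([N+:4](=[CH2:7])[O-:9])cc1`. There N4 carries the phenyl ring and the positive formal charge, a double bond joins it to the methylene carbon C7, and a single bond joins it to O9, which carries the negative formal charge. The other two atoms belong to `N#C/[CH:5]=[CH:3]/C#N`, where C5 and C3 are the two carbons of the double bond and each of them carries one cyano group.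

Now read both against `N#C[C@H:5]1[CH2:7][N:4](c2ccccc2)[O:9][C@@H:3]1C#N`. Two bonds form, C7-C5 and O9-C3. C7-N4 drops to a single bond, and C5-C3 drops to a single bond. In the drawn ring, C7 is a methylene carbon between N4 and C5, N4 is neutral and carries the phenyl ring, and C3 stands between O9 and C5. Each of C3 and C5 keeps its cyano group.

In what comes, unless the sentence names something else, read every energy as electronic energy at B3LYP-D3(BJ)/def2-SVP in the gas phase and every barrier as measured from the complex of the two partners. The charges are IAO charges and the bond orders are of Wiberg's kind, in the IAO basis.

Where does the transition state lie? The transition state lies at 47% of the stretch of the path in which the bonds change. The atoms to look at there are C7 and C5, and O9 and C3: at 47% of the stretch of the path in which the bonds change, the electronic energy at B3LYP-D3(BJ)/def2-SVP in the gas phase is 8.0 kcal/mol above the complex of the two partners, with C7-C5 at 2.10 Å (bond order 0.43), O9-C3 at 2.10 Å (0.35).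

How high is the climb to that point? In the calculation it comes to a barrier of 8.0 kcal/mol above the complex of the two partners, in electronic energy at B3LYP-D3(BJ)/def2-SVP in the gas phase. Beside it stands a barrier of 10.8 kcal/mol above the complex of the two partners, in electronic energy at ωB97M-V/def2-TZVP//B3LYP-D3(BJ)/def2-SVP in the gas phase.

Is this transition state early or late? Early or late is judged here by the bond orders: on average the two forming bonds have come 39% of their way at the transition state (early under 40%, late over 60%), which makes it early; the place on the way, in per cent of the stretch, is a second measure. Along the path the bonds change in one stage.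

Then the bonds to read are again C7-C5 and O9-C3: at 97% of the stretch of the path in which the bonds change, the electronic energy at B3LYP-D3(BJ)/def2-SVP in the gas phase is 12.9 kcal/mol below the complex of the two partners, with C7-C5 at 1.59 Å (bond order 0.91), O9-C3 at 1.60 Å (0.84).

The path goes on beyond the point at 97% of that stretch: the energy there is still 5.7 kcal/mol above the minimum at the product end of the path. The calculation gives a reaction energy that comes to -18.6 kcal/mol between the minima at the two ends of the path, in electronic energy at B3LYP-D3(BJ)/def2-SVP in the gas phase.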